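Read as drawn, the reactant `C/[CH:2]=[CH:9]/[CH2:3][O:5]/[CH:6]=[CH:4]\C#N` is an allyl vinyl ether with a substituent at each end of its reacting chain. C2 carries a methyl group and is doubly bonded to C9, which is joined to the methylene carbon C3. C3 hangs on the ether oxygen O5, and O5 is attached to C6, itself doubly bonded to C4, the carbon that bears the cyano group. In the product `C[C@H:2]([CH:9]=[CH2:3])[C@H:4](C#N)[CH:6]=[O:5]` the chain has been reconnected. C4-C2 forms, and O5-C3 breaks. C6-O5 rises to a double bond, giving the aldehyde, and C3-C9 rises to a double bond, giving a terminal vinyl group. C4-C6 drops to a single bond, and so does C9-C2. The six reacting atoms form a ring at the transition state, and the path treated here is the boat.

What would one expect from these structures alone? The forecaster reasoned that the boat should cost more than a chair arrangement of the same atoms. It thought that the methyl group on C2 would support positive character on the allyl part as the carbon-oxygen bond gives way. It reasoned likewise that the cyano group on C4 would support negative character on the enolate-like part. Both substituents were expected to bring the barrier down somewhat and to let the breaking of the ether bond run ahead of the carbon-carbon bond formation. The forecaster judged that the methyl group at the forming bond would take back part of that gain. The transition state was expected to be central. The forecaster pictured a single passage with no intermediate.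

Two conventions are needed for what comes next. On the energies, barriers are counted from the minimum at the reactant end of the path; unless something else is named they are given in electronic energy, in the gas phase, at B3LYP-D3(BJ)/def2-SVP. For the electronic descriptors, the bond orders are of Wiberg's kind, in the IAO basis and the charges are IAO charges.

The place to look on the reactant side of the path is the ether linkage and the gap between the two chain ends: at 24% of the stretch of the path in which the bonds change the electronic energy at B3LYP-D3(BJ)/def2-SVP in the gas phase is 25.9 kcal/mol above the minimum at the reactant end of the path, with C4-C2 at 2.72 Å (bond order 0.09), O5-C3 at 1.89 Å (0.51). The top of the profile comes next, and the transition state comes at 45% of the stretch of the path in which the bonds change. As to its location, the blind forecast that the transition state would be central holds: judged by how far the bond changes have come, the transition state is central. The climb to it comes out as a 29.6 kcal/mol barrier in electronic energy above the minimum at the reactant end of the path at B3LYP-D3(BJ)/def2-SVP in the gas phase. On the same geometries the second treatment yields a 34.6 kcal/mol barrier in electronic energy above the minimum at the reactant end of the path at ωB97M-V/def2-TZVP//B3LYP-D3(BJ)/def2-SVP in the gas phase. Regarding the height, the blind forecast of 31.0 kcal/mol for the barrier in electronic energy above the minimum at the reactant end of the path at B3LYP-D3(BJ)/def2-SVP in the gas phase came out 1.4 kcal/mol too high, which counts as a hit.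

Do the two sigma bonds change together or one after the other? In the calculation O5-C3 reaches half of its change at 28% of the stretch of the path in which the bonds change, whereas C4-C2 reaches half of its change at 65% of that stretch. The blind forecast that O5-C3 would change before C4-C2 along the path holds: along the path C4-C2 lags behind O5-C3. Concerning the number of stages, the forecast that the path would run in one stage holds: along the path the bonds change in one stage.

What remains is the product end, where the contact between the methyl-bearing and the cyano-bearing carbon and the distance of the oxygen from its former partner are the things to inspect: at 99% of the stretch of the path in which the bonds change the electronic energy at B3LYP-D3(BJ)/def2-SVP in the gas phase is 9.7 kcal/mol above the minimum at the reactant end of the path, with C4-C2 at 1.73 Å (bond order 0.84), O5-C3 at 2.63 Å (0.01).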